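Start with what the forecaster could see, and what it could not. It had the structures, the bonds that change, the level, the medium and the question, and it had no number from the calculation. Here is the drawing in front of it: `[CH:4]#[N+:8][CH2-:7].CN(C)C(=O)[CH:9]=[C:2](C)C>>CN(C)C(=O)[C@H:9]1[CH:4]=[N:8][CH2:7][C:2]1(C)C`. As drawn, from left to right, this step is a 1,3-dipolar cycloaddition of a nitrile ylide to an alkene. Now, who is who? Partner A is `[CH:4]#[N+:8][CH2-:7]`, which bears C4, C7 and N8, and partner B is `C[C:2](C)=[CH:9]C(=O)N(C)C`, which bears C2 and C9. Read the labels with me. In partner A, N8 stands between C4 and C7, with C4 on the triple bond and C7 as the methylene end. In partner B, C9 bears the dimethylamide group, C2 bears two methyl groups, and the double bond joins the two. Two bonds form, C4-C9 and C7-C2. C9-C2 drops to a single bond, and C4-N8 drops from a triple to a double bond. The product is drawn with a five-membered ring. You can read all of that off the page.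

So what would you reason from there? The forecaster reasoned that the two methyl groups on C2 would make the C7-C2 contact the costly one. It expected C4-C9 to be the shorter contact and C7-C2 the longer one at the transition state. The forecaster judged the dipole a reactive one and the step strongly exergonic, and it concluded that the transition state should be early. And how high would the barrier be? It reasoned that the methyl groups and the loss of freedom in forming two bonds at once would push the free-energy barrier up, while the reactive dipole and the activated alkene would keep it in check. It guessed a figure, counted from the complex of the two partners.

Turn now to the calculation. The path runs in one stage. How far apart are the reacting carbons at the saddle point? The optimised structure has a C4-C9 distance of 2.49 Å at the transition state. The forecast of 2.20 Å for C4-C9 was 0.29 Å too short. For the other new bond it has a C7-C2 distance of 2.31 Å. The forecast of 2.52 Å for C7-C2 was 0.21 Å too long. Where do the two contacts end up? The path finishes on a C4-C9 distance of 1.52 Å at the product end of the path and a C7-C2 distance of 1.56 Å.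

How far has the bonding come? The bond orders are of Wiberg's kind, in the IAO basis and the charges are IAO charges, at B3LYP-D3(BJ)/def2-SVP. The saddle point carries a bond order of 0.21 for C4-C9 at the transition state and a bond order of 0.29 for C7-C2. Beside them stand a bond order of 1.53 for C9-C2 and a bond order of 1.42 for N8-C7. Put as progress, C4-C9 stands at 22% of its change in bond order, and C7-C2 stands at 30% of its change in bond order. The two forming bonds have made 26% of their change in bond order on average, with a synchronicity of 0.83 at the transition state. The blind forecast that the transition state would be early holds: the saddle point is early.

Where does the charge go? Partner A has given up 0.13 e of charge at the transition state, and partner B has taken up 0.13 e of charge at the transition state. Look at the carbon ends of partner A: the calculation has -0.24 e on C4 at the reactant end of the path against -0.11 e on C4 at the transition state. At the other end you find -0.26 e on C7 at the reactant end of the path against -0.22 e on C7 at the transition state.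

What does it cost to get there? Here the level is ωB97M-V/def2-TZVP//B3LYP-D3(BJ)/def2-SVP in the gas phase, energies are told in free energy (low modes after Grimme, 1 M) and a barrier is measured from the complex of the two partners, save where something else is named. Take the partners apart at the saddle point, and the bill opens with 13.1 kcal/mol of electronic energy to distort partner A into its transition-state shape at B3LYP-D3(BJ)/def2-SVP in the gas phase. Next to it stands 7.9 kcal/mol of electronic energy to distort partner B into its transition-state shape at B3LYP-D3(BJ)/def2-SVP in the gas phase. The two then meet with an electronic interaction energy of -16.1 kcal/mol between the two distorted partners at the transition state at B3LYP-D3(BJ)/def2-SVP in the gas phase. What about the surroundings? At B3LYP-D3(BJ)/def2-SVP, in electronic energy, the SMD (solvation model based on density) continuum model of acetonitrile in place of the gas phase raises the barrier, counted from the separated molecules, by 2.7 kcal/mol. At B3LYP-D3(BJ)/def2-SVP, in electronic energy, the SMD (solvation model based on density) continuum model of toluene in place of the gas phase raises the barrier, counted from the separated molecules, by 1.7 kcal/mol. And the step as a whole? The calculation gives a -57.9 kcal/mol reaction energy in free energy (low modes after Grimme, 1 M) between the minima at the two ends of the path at ωB97M-V/def2-TZVP//B3LYP-D3(BJ)/def2-SVP in the gas phase. Now the climb itself. Level after level on the same structures (the saddle point and the minima on both sides, from B3LYP-D3(BJ)/def2-SVP), the barrier in free energy (low modes after Grimme, 1 M) above the complex of the two partners in the gas phase reads 15.6 kcal/mol at B3LYP-D3(BJ)/def2-SVP, 16.1 kcal/mol at M06-2X/6-311+G(d,p), 17.5 kcal/mol at ωB97X-D/6-311+G(d,p), 17.8 kcal/mol at ωB97X-D/def2-SVP and 16.9 kcal/mol at ωB97M-V/def2-TZVP. The blind forecast of 19.0 kcal/mol for the barrier in free energy (low modes after Grimme, 1 M) above the complex of the two partners at ωB97M-V/def2-TZVP//B3LYP-D3(BJ)/def2-SVP in the gas phase was 2.1 kcal/mol too high.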